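`C[C:3](C)=[C:4]=O.C[C:8]#[C:6]c1ccoc1>>C[C:3]1(C)[C:4](=O)[C:6](c2ccoc2)=[C:8]1C`

`C[C:3](C)=[C:4]=O.C[C:8]#[C:6]c1ccco1>>C[C:3]1(C)[C:4](=O)[C:6](c2ccco2)=[C:8]1C`

The pair shown is made of two reactions of a single class: each time, from left to right as drawn, a [2+2] cycloaddition of a ketene with an alkyne to a cyclobutenone.

Both reactions share their ketene, `C[C:3](C)=[C:4]=O`, which carries two methyl groups on C3 and the oxygen on C4. The left-hand side of the 3-furyl member pairs this ketene with the alkyne `C[C:8]#[C:6]c1ccoc1`, and that of the 2-furyl member pairs it with the alkyne `C[C:8]#[C:6]c1ccco1`. In each alkyne, a triple bond joins C6 to C8, and C8 bears a methyl group. Each right-hand side is a single molecule built on a four-membered ring: `C[C:8]1=[C:6](c2ccoc2)[C:4](=O)[C:3]1(C)C` for the 3-furyl member and `C[C:8]1=[C:6](c2ccco2)[C:4](=O)[C:3]1(C)C` for the 2-furyl member. The changes in bonding are the same in both reactions. C3-C8 and C4-C6 are new bonds on the right-hand side, C3-C4 drops to a single bond, and C6-C8 drops to a double bond. The one group changed from member to member is the furyl ring, which sits directly on C6, an atom whose bonds change, on both sides of each reaction. In the 2-furyl member, the ring carbon bonded to C6 is also bonded to the ring oxygen. In the 3-furyl member, another ring carbon stands between that carbon and the ring oxygen.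

Only the kind of energy changes; level and medium stay B3LYP-D3(BJ)/def2-SVP and the gas phase; right-hand side less left-hand side, taken between the separate, relaxed molecules of the two sides: that is either member's reaction energy; reaction energies are ranked with their signs, the more negative being the lower, and not ranked at 1.0 kcal/mol or less apart; the structures of reactants and products were optimised once, at B3LYP-D3(BJ)/def2-SVP, and their harmonic frequencies come from that level too; each free energy is that of ideal gases at 1 atm and 298.15 K; two molecules end as one in both reactions: translation and rotation are given up for vibration, a loss of entropy that the free energy counts and the electronic energy does not.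

The 3-furyl member has a reaction energy of -47.8 kcal/mol in electronic energy, the 2-furyl member one of -49.5 kcal/mol: a difference of 1.7 kcal/mol, and the 2-furyl member lies lower.

The reaction energies in free energy are -29.9 kcal/mol (the 3-furyl member) and -32.0 kcal/mol (the 2-furyl member): the 2-furyl member is lower in reaction energy by 2.1 kcal/mol.

The difference, the 2-furyl member's reaction energy less the 3-furyl member's, is itself a reaction energy: that of a formal exchange, the 2-furyl member's reaction run forwards and the 3-furyl member's run backwards.

From electronic energy to free energy, +17.9 kcal/mol is the shift of the 3-furyl member's reaction energy and +17.5 kcal/mol that of the 2-furyl member's: the difference goes from -1.7 kcal/mol to -2.1 kcal/mol, a change of 0.4 kcal/mol.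

In this class, where 83 pairs of 74 reactions are counted, a pair's difference changes by a median of 0.7 kcal/mol, against 15.9 kcal/mol for a reaction energy alone, both as sizes; in eight pairs out of ten the change is 1.4 kcal/mol or less; a lower member is named in electronic energy in 77 pairs; in free energy that member stays lower in 70, gives way in none, and the call is too close in 7; the pairs counted for the class include this pair.

For a pair of the class that was not counted, the difference in free energy can be put equal to the one in electronic energy, a rule that is off by 1.4 kcal/mol or less eight times out of ten; the lower member stays the lower in 70 of 77 pairs that can be ranked; for a single reaction energy the median shift is 15.9 kcal/mol: at least twice a difference's 0.7 kcal/mol; the counts compare one setting with the other and give no verdict on the harmonic treatment.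

Carried over unchanged, this pair's difference would be off by 0.4 kcal/mol, within the 1.4 kcal/mol allowed; in electronic energy as in free energy, the lower reaction energy belongs to the 2-furyl member.

How often such an estimate holds was counted on some computed cases of the class; for further cases it may hold less often.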